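`[RhH2+:1]<-1<-2(<-[P:5](c3ccccc3)(CC[P:3]2(c2ccccc2)c2ccccc2)c2ccccc2)(<-[CH:6](=[CH2:8]1)CN([C@H]1c2ccccc2C(=[O:7])CC1)C1CCCC1)<-[OH:4]C>>[RhH+:1]<-1(<-[P:3](CC[P:5]1(c1ccccc1)c1ccccc1)(c1ccccc1)c1ccccc1)(<-[OH:4]C)[C@H:6]([CH3:8])CN([C@@H]1CCC(=[O:7])c2ccccc21)C1CCCC1` I start at O7, the ketone oxygen in a six-membered ring fused to a benzene ring. I move round that ring to the carbon that holds the nitrogen. The nitrogen also carries a cyclopentyl ring and a methylene arm. That arm brings me to C6. C6 and C8 are the alkene, and both lean side-on against Rh1. At Rh1 I find H1 and one further hydrogen. The ligands on Rh1 at the start include bis(diphenylphosphino)ethane and methanol. The whole bears a single positive charge overall, and no counterion was included. What happens here is a hydride shift from a cationic rhodium dihydride to the end carbon of a bound alkene. At the start the alkene is already lined up with the bond from Rh1 to H1. This is a single step of the cycle, from a complex treated as formed. One arrangement of the ligands was computed. The source of both geometries and energies is OrbMol v2 (a neural network potential).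

The forecaster saw the drawing, the type of step and a note on the start, and no number. The forecaster judged that the hydrides and phosphines around the metal weakened its bonds to hydrogen, that the positive charge polarised the alkene, and that the ready alignment left only a small slide of hydride onto C8. A new bond from C8 to H1 and a metal-alkyl bond at C6 seemed to pay for losing the side-on hold, which made the step look easy and probably downhill. Two things seemed to oppose it slightly, as C6 was becoming a secondary alkyl whose aminomethyl arm, with its cyclopentyl and tetralone groups, crowded the phenyl rings of the diphosphine, and the metal was ending up on the more hindered carbon. The amine nitrogen looked too far away to help much, and methanol looked like a spectator. That crowding at C6 led the forecaster to a low barrier, though one clearly above zero. The saddle point was pictured as fairly early but with real hydride transfer, with H1 bridging toward C8 and Rh1-H1 stretching modestly.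

Now I turn to the calculation. OrbMol v2 approximates ωB97M-V/def2-TZVPD; a small network trained at that level on similar steps corrected its electronic energies. The electronic energies hold no zero-point energy, while a hydrogen moves in this step. Numbers mean gas-phase electronic energy, measured from the first minimum. The step takes a climb of 4.3 kcal/mol to the saddle point. A single starting conformer lies behind the barrier. On the barrier the forecaster said 5.5 kcal/mol, which is 1.2 kcal/mol too high. The end minus the start comes to -0.8 kcal/mol, and the two count as level.

Then I follow the atoms along the path. C8-H1 forms, and Rh1-H1 and Rh1-C8 pass into an agostic contact. In the starting form Rh1-H1 is 1.58 Å, at the top of the barrier 1.62 Å, in the final form 1.82 Å. The forecast of 1.65 Å for Rh1-H1 in the transition state proved 0.03 Å too long. The saddle-point length of C8-H1 is left out, as the method fixes it less well. In the final form C8-H1 comes to 1.20 Å. At the top of the barrier Rh1-C8 stands at 2.23 Å; it is 2.26 Å in the starting form and 2.30 Å in the final form. At the end H1 and C8 are held by Rh1 in an agostic contact, which the drawing omits. I look at the alkene carbons next. At the top of the barrier C6-C8 measures 1.42 Å; it is 1.37 Å in the starting form and 1.49 Å in the final form. Rh1-C6 is 2.16 Å at the top of the barrier and 2.07 Å in the final form. I go on to the phosphorus atoms. Rh1-P5 passes from 2.36 Å through 2.33 Å at the top of the barrier to 2.24 Å. Rh1-P3 is 2.27 Å in the starting form, 2.32 Å at the top of the barrier and 2.38 Å in the final form. One last pair of atoms remains for me to check. H4···O7 keeps the value 1.8 Å from start to end.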